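`C[C:8](=O)[N:7](C)[C:6](C)=[C:5](C)C`

C8-C5, to be made, and N7-C8, to be broken, are the two bonds at stake in `C[C:8](=O)[N:7](C)[C:6](C)=[C:5](C)C>>C[C:8](=O)[C:5](C)(C)/[C:6](C)=[N:7]/C`. This step is classed by the bonds that change in it: a carbon-carbon bond forms, a carbon-nitrogen bond breaks, a carbon-nitrogen single bond becomes a double bond and a carbon-carbon double bond becomes a single bond; the other members are steps that start from one molecule, taken from two public data sets and computed anew, that share this pattern. For the class it counts which bonds change and which of them share an atom, nothing else in the molecule; no member has more than 10 non-hydrogen atoms. The reactant is an open-chain enamide. Nitrogen N7 is bonded to three carbons, a methyl carbon, the carbonyl carbon C8 and the alkene carbon C6, and it carries no hydrogen. C8 belongs to an acetyl group, with one oxygen doubly bonded to it and one methyl group on it besides N7. C6 bears one methyl group, its double-bond partner C5 bears two, and neither alkene carbon carries hydrogen. The four reacting atoms lie in one chain, C8, N7, C6, C5, so the two ends of that chain, C8 and C5, are the atoms of the new bond. In the step, N7-C8 breaks and the new bond C8-C5 forms, which places the acetyl group on the carbon end of the former alkene in place of the nitrogen. N7-C6 rises to a double bond and C6-C5 drops to a single bond. At the saddle point C8, N7, C6 and C5 form a ring of four atoms. The product is an open-chain imine that also holds a ketone. C5 is now a quaternary carbon, bearing two methyl groups, C8 and C6. C8 is a ketone carbon, C6 is the imine carbon with its methyl group on it, and N7 bears a methyl group and the double bond to C6 alone. Measured from the minimum at the reactant end of the path, the two barriers share one level, B3LYP-D3(BJ)/def2-SVP, which also gave geometries and harmonic frequencies; the gas counts as ideal, 1 atm, 298.15 K; in this class one molecule passes through the saddle point. A Gibbs free energy of activation adds to the electronic barrier the changes in zero-point energy, thermal enthalpy and, times minus the temperature, entropy. This step's barrier is 48.2 kcal/mol in electronic energy and 47.5 kcal/mol in free energy: a correction of -0.7 kcal/mol. Over 194 counted steps of the class: a median correction of -1.7 kcal/mol, -3.4 kcal/mol to -0.6 kcal/mol for four in five; this step's correction lies inside that range. With only the electronic barrier of a further step in hand: take off 1.7 kcal/mol, keep 1.7 kcal/mol as margin; at least four of five counted steps lay inside. Tried on this step: 48.2 kcal/mol with 1.7 kcal/mol taken off comes to 46.5 kcal/mol; the calculation gives 47.5 kcal/mol: 1.0 kcal/mol off, inside the margin.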